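`COC(=O)C[C:6]#[N+:3][CH-:7]/[CH:5]=[N:4]/C`

Read from left to right, the chain carries an ester group at one end and a methyl group on N4 at the other: `COC(=O)C[C:6]#[N+:3][CH-:7]/[CH:5]=[N:4]/C>>COC(=O)C[c:6]1[n:4](C)[cH:5][cH:7][n:3]1`. As drawn, from left to right, this step is a ring closure of a C-imidoyl nitrile ylide to an imidazole. The reacting carbon C6 bears a methylene that links it to the ester group, and it is triple-bonded to N3, which carries the formal positive charge. N3 is joined to C7, a carbon with one hydrogen and the formal negative charge. C7 is bonded to C5, which also has one hydrogen and is double-bonded to N4. The two ends of the reacting chain are C6 and N4, with N3, C7 and C5 between them. One bond forms: C6-N4 closes the ring. C6-N3 drops from a triple to a double bond, C5-N4 drops to a single bond, and C7-C5 rises to a double bond. The product has a new five-membered imidazole ring and no formal charges; N4 now bears its methyl group and two ring bonds, and C6 bears the methylene side chain between the two ring nitrogens. In this class one molecule passes through the saddle point; level, geometries and harmonic frequencies: B3LYP-D3(BJ)/def2-SVP; an ideal gas, 298.15 K, 1 atm; barriers count from the reactant at its lowest located minimum. A Gibbs free energy of activation adds to the electronic barrier the changes in zero-point energy, thermal enthalpy and, times minus the temperature, entropy. This step's correction, +1.2 kcal/mol, is the barrier in free energy, 2.3 kcal/mol, less the electronic barrier, 1.1 kcal/mol. +1.9 kcal/mol is the entropy term by itself: translation and nearly all rotation of the single molecule carry through to the saddle point unchanged. 77 of this class's steps give a median correction of +0.6 kcal/mol; their middle four fifths span +0.1 kcal/mol to +1.2 kcal/mol; the step told here lies at the upper end of that range. To estimate a further step of this class, add 0.6 kcal/mol to its electronic barrier and expect to be within 0.6 kcal/mol, as for at least four in five counted steps. The rule's answer for this step is 1.7 kcal/mol, the calculated barrier 2.3 kcal/mol; they part by 0.6 kcal/mol: inside the margin.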